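Note to self, start with what sits at the reacting atoms in `C[C:1]([O:2][CH2:6][C:8](c1ccc([N+](=O)[O-])cc1)=[CH2:7])=[S:4]>>C[C:1](=[O:2])[S:4][CH2:7][C:8](c1ccc([N+](=O)[O-])cc1)=[CH2:6]`. C1 carries a methyl group, a double bond to S4 and a single bond to O2. The other neighbour of O2 is the methylene carbon C6. C6 is joined to C8, and C8 carries a phenyl ring with a nitro group at the para position. C8 is double-bonded to C7, a terminal methylene carbon. The three carbons C6, C8 and C7 make up the allylic unit, and the nitrophenyl ring stands on its central carbon, so neither end of that unit carries the ring. The reactant on its own is `[CH2:7]=[C:8]([CH2:6][O:2][C:1](C)=[S:4])c1ccc([N+](=O)[O-])cc1`. As drawn, from left to right, this step is a concerted [3,3] rearrangement of an O-allylic thiono compound to the S-allylic thiolo compound. The product is `[CH2:6]=[C:8]([CH2:7][S:4][C:1](C)=[O:2])c1ccc([N+](=O)[O-])cc1`. On the thiono side, C1-O2 rises to a double bond and S4-C1 drops to a single bond, so C1 now bears a carbonyl oxygen. S4-C7 forms, which gives S4 its second single bond. O2-C6 breaks, which leaves O2 bonded to C1 alone. On the allylic side, C6-C8 rises to a double bond and C8-C7 drops to a single bond, so C6 is now the terminal methylene carbon and C7 is the methylene carbon on sulfur. At the saddle point the reacting atoms form a ring of six atoms, a chair. Counted from the reactant at its lowest located minimum: electronic energies, gas phase, geometries from B3LYP-D3(BJ)/def2-SVP throughout. Between B3LYP-D3(BJ)/def2-SVP and ωB97M-V/def2-TZVP this step's barrier moves by +3.7 kcal/mol: from 28.9 kcal/mol to 32.6 kcal/mol. Eight of ten of the 201 steps of its class computed alike show a move between +4.1 kcal/mol and +5.8 kcal/mol, with a median of +5.1 kcal/mol: this step lies under the lower end of that span. The barrier at ωB97M-V/def2-TZVP of a next step computed alike is estimated by its barrier at B3LYP-D3(BJ)/def2-SVP with the class's median added, give or take 1.0 kcal/mol: the sum lay that near in eight of ten or more of the steps counted. With nothing added this step's barriers at B3LYP-D3(BJ)/def2-SVP and at ωB97M-V/def2-TZVP lie 3.7 kcal/mol apart; the sum with the median, 34.0 kcal/mol, is 1.4 kcal/mol off, outside the allowance. This step is itself among the 201 steps counted.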